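The forecaster thought at once of what the drawn skeleton `N/C(O)=C\CC=O` has to become. In the labelled form `N/[C:1](O)=[CH:7]\C[CH:5]=[O:8]` the alkene carbon C1 carries an amino and a hydroxy group, its neighbour C7 is joined through one methylene to the aldehyde carbon C5, and C5 is doubly bonded to O8. The product `N[C@:1]1(O)[O:8][C@@H:5]2C[C@@H:7]21` has two new bonds. C5-C7 forms, and with the methylene between its ends it closes a ring of three atoms. C1-O8 forms and closes a ring of four atoms made of C1, C7, C5 and O8. No bond is broken in the drawing.

What has to be known to guess the geometry of the saddle point? The forecaster reasoned that the two heteroatom groups on C1 should make C7 the nucleophilic end of the alkene, and it reasoned that C5 should be the electrophilic partner. It expected positive charge to build up on C1 and negative charge on O8 while the carbon atoms approach. The carbon-carbon contact was therefore expected to be fairly short at the saddle point, and the oxygen was expected to be still distant from C1.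

What has to be known to guess the height? The forecaster argued that a four-centre closure of this kind should be electronically disfavoured, and it argued that building two small rings in one motion should cost a great deal. The product was expected to lie well above the reactant. The forecaster inferred that the saddle point should then look like the product, so a late transition state was its guess.

Now the calculation. How many stages are there? The calculation says that the path has a single stage. Where do the two forming bonds stand at the top? The saddle point shows 1.63 Å for C5-C7 and 2.19 Å for C1-O8 at the transition state. For scale, the path ends with C5-C7 at 1.50 Å at the product end of the path and C1-O8 at 1.49 Å.

Lengths alone do not tell how much bonding is present, and a convention is needed: the charges are IAO charges and the bond orders are of Wiberg's kind, in the IAO basis, at B3LYP-D3(BJ)/def2-SVP. By this count the calculation gives that C5-C7 has made 74% of its change in bond order at the transition state, while C1-O8 has made 22% of its change in bond order. On the pair as a whole, the two forming bonds have made 48% of their change in bond order on average. The calculation also gives a synchronicity of 0.46 at the transition state.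

Does charge gather where the structures leave room for it? For the oxygen the calculation gives a charge of -0.41 e on O8 at the reactant end of the path and a charge of -0.70 e on O8 at the transition state. For the substituted carbon it gives a charge of 0.32 e on C1 at the reactant end of the path and a charge of 0.50 e on C1 at the transition state.

How high is the top, and counted from where? The convention comes ahead of any energy: energies are given in electronic energy at ωB97M-V/def2-TZVP//B3LYP-D3(BJ)/def2-SVP in the gas phase, unless something else is named, and a barrier is counted from the minimum at the reactant end of the path. The calculation gives a barrier of 52.1 kcal/mol in electronic energy above the minimum at the reactant end of the path at ωB97M-V/def2-TZVP//B3LYP-D3(BJ)/def2-SVP in the gas phase. How does the height depend on the functional? On the one geometry, the same saddle point gives a barrier in electronic energy above the minimum at the reactant end of the path in the gas phase of 55.1 kcal/mol at B3LYP-D3(BJ)/def2-SVP, 52.9 kcal/mol at M06-2X/def2-TZVP and 52.1 kcal/mol at ωB97M-V/def2-TZVP. And the far end of the path? There the calculation gives a reaction energy of 23.7 kcal/mol in electronic energy between the minima at the two ends of the path at ωB97M-V/def2-TZVP//B3LYP-D3(BJ)/def2-SVP in the gas phase.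

What became of each guess? On the height: the blind forecast of 52.0 kcal/mol for the barrier in electronic energy above the minimum at the reactant end of the path at ωB97M-V/def2-TZVP//B3LYP-D3(BJ)/def2-SVP in the gas phase came out 0.1 kcal/mol too low, which counts as a hit. On the carbon-carbon distance: the blind forecast of 1.95 Å for C5-C7 at the transition state came out 0.32 Å too long. On the carbon-oxygen distance: the forecast of 2.35 Å for C1-O8 came out 0.16 Å too long. On the place of the saddle point along the path: the blind forecast that the transition state would be late does not hold: this is a central transition state.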